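What does it take to close this ring? Look at the step as drawn: `Cc1ccc([C:8]#[N+:1][CH-:2][C:6](C(F)(F)F)=[CH2:9])cc1>>Cc1ccc([C:8]2=[N:1][CH:2]=[C:6](C(F)(F)F)[CH2:9]2)cc1`. The step drawn here, read from left to right, is a 1,5-electrocyclisation of a C-vinyl nitrile ylide.

Start on the left and walk along the chain. C8 carries the para-methylphenyl ring and is triply bonded to N1. N1 bears the formal positive charge, and its neighbour C2 bears the formal negative charge. C2 is joined to C6, which holds the trifluoromethyl group and a double bond to the methylene end, C9. Now turn to the right-hand side. What has to change? One new bond appears in the drawing: C8-C9 forms. The product holds a five-membered ring. The drawing changes elsewhere too: C6-C9 drops to a single bond, C2-C6 rises to a double bond, and C8-N1 goes from triple to double.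

That leaves you with three questions. How far has the new bond come at the saddle point? What has happened to its neighbours? And does charge pass between the two ends of the chain?

The bond orders are of Wiberg's kind, in the IAO basis and the charges are IAO charges, at B3LYP-D3(BJ)/def2-SVP. Take the new bond to begin with: the optimised structure has C8-C9 at 2.45 Å at the transition state, and the product has C8-C9 at 1.52 Å at the product end of the path. The saddle point carries a bond order of 0.33 for C8-C9 at the transition state. C8-C9 has covered 25% of the way to its product bond order.

And the neighbours? In the calculation you find a bond order of 1.32 for C2-C6, a bond order of 1.53 for C6-C9 and a bond order of 1.88 for C8-N1. The link between the two charged atoms of the drawing shows a bond order of 1.39 for C2-N1.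

Now the charges at the two ends of the new bond. For C8 you have -0.03 e on C8 at the reactant end of the path, then 0.05 e on C8 at the transition state. For C9 you have -0.30 e on C9 at the reactant end of the path, then -0.33 e on C9 at the transition state.

Where does the saddle point lie between the two ends? The saddle point is early. Is there a stop on the way? The path runs in one stage.

How high is the climb, then? Unless something else is named, barriers are counted from the minimum at the reactant end of the path and given in free energy (low modes after Grimme, 1 atm), in the gas phase, at ωB97M-V/def2-TZVP//B3LYP-D3(BJ)/def2-SVP. The calculation gives a barrier that comes to 9.8 kcal/mol above the minimum at the reactant end of the path, in free energy (low modes after Grimme, 1 atm) at ωB97M-V/def2-TZVP//B3LYP-D3(BJ)/def2-SVP in the gas phase. And where does the step end? It ends with a reaction energy that comes to -48.4 kcal/mol between the minima at the two ends of the path, in free energy (low modes after Grimme, 1 atm) at ωB97M-V/def2-TZVP//B3LYP-D3(BJ)/def2-SVP in the gas phase.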